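`c1cc([C:6](=[O:4])[CH2:5][B:2]2OCCCO2)ccn1`

Boron and a carbonyl group flank the methylene carbon C5 in the reaction `c1cc([C:6](=[O:4])[CH2:5][B:2]2OCCCO2)ccn1>>c1cc([C:6]([O:4][B:2]2OCCCO2)=[CH2:5])ccn1`. The step drawn here, read from left to right, is a 1,3-shift of boron from carbon to oxygen in an alpha-boryl ketone. In the reactant, C5 bears two hydrogens, and its two remaining bonds go to B2 and to the carbonyl carbon C6. C6 has no hydrogen: it is double-bonded to O4 and singly bonded to C5 and to a pyridine ring, which it joins through the ring carbon opposite the ring nitrogen. B2 has three neighbours, all joined by single bonds: C5 and two oxygen atoms. A chain of three methylene groups links these two oxygens, closing a six-membered ring of boron, two oxygens and three carbons. O4 is terminal and has C6 as its sole neighbour. B2, C5, C6 and O4 form an open chain in the reactant, with B2 and O4 at its two ends. In the step, B2-C5 breaks and B2-O4 forms, closing no new ring. C6-O4 drops to a single bond, and C5-C6 rises to a double bond. In the product, O4 bridges C6 and B2, while C5 is a terminal methylene end. Gas phase, electronic energies, barriers from the reactant at its lowest located minimum; the geometries come from B3LYP-D3(BJ)/def2-SVP. At B3LYP/def2-SVP this step's barrier is 27.4 kcal/mol, at B3LYP-D3(BJ)/def2-SVP 28.9 kcal/mol: a move by +1.5 kcal/mol. The median move among 88 steps of its class computed alike is +0.9 kcal/mol; eight of ten moves range from 0.0 kcal/mol to +2.4 kcal/mol: this step lies inside that span. The allowance is larger than the size of the class's median move, +0.9 kcal/mol, and carries more weight; for a next step computed alike, put the B3LYP-D3(BJ)/def2-SVP barrier at the B3LYP/def2-SVP barrier plus the class's median, allowance 1.5 kcal/mol: of the steps counted, eight of ten or more bear that out. With no median added, this step's two barriers, 27.4 kcal/mol and 28.9 kcal/mol, are 1.5 kcal/mol apart; the median puts the sum at 28.3 kcal/mol, a distance of 0.6 kcal/mol: within the allowance. This step is one of the 88 steps counted.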